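`Brc1ccc(/[CH:2]=[CH:1]/[CH2:3][B:6]2OCCO2)cc1>>Brc1ccc([C@H:2]([CH:1]=[CH2:3])[B:6]2OCCO2)cc1`

`Fc1ccccc1/[CH:2]=[CH:1]/[CH2:3][B:6]1OCCO1>>Fc1ccccc1[C@@H:2]([CH:1]=[CH2:3])[B:6]1OCCO1`

The pair shown is made of two reactions of a single class: from left to right as drawn, a 1,3-borotropic shift of an allylboron compound each time.

A single group separates the two structures: the aryl ring on C2, a 4-bromophenyl ring in the 4-bromophenyl member and a 2-fluorophenyl ring in the 2-fluorophenyl member. On the left-hand side of each reaction stands an open chain of three carbons. C2 bears the aryl ring and a double bond to C1, C1 is joined by a single bond to C3, and C3 is a methylene carbon bearing boron, B6, which sits in a five-membered ring with two oxygens and two carbons. On the right-hand side stands an isomer of that molecule: C2 bears the aryl ring, a hydrogen and B6, and C1 and C3 make up a vinyl group with C3 as its terminal methylene. In both reactions the right-hand side has the new bond B6-C2, and B6-C3 is lost. C1-C2 drops to a single bond, and C3-C1 rises to a double bond. The aryl ring stands on C2 on both sides, directly on an atom whose bonds change. In the 4-bromophenyl member the bromine stands on the ring carbon opposite the one bonded to C2. In the 2-fluorophenyl member the fluorine stands on the ring carbon next to the one bonded to C2.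

Only the kind of energy changes; level and medium stay B3LYP-D3(BJ)/def2-SVP and the gas phase; right-hand side less left-hand side, taken between the reactant and the product, each at its lowest located minimum: that is either member's reaction energy; lower means further towards the negative; at 1.0 kcal/mol or less apart, two reaction energies are too close to call; reactants and products keep the structures optimised at B3LYP-D3(BJ)/def2-SVP, where their harmonic frequencies are computed as well; the zero-point-corrected energy of a molecule is its electronic energy together with what its harmonic vibrations hold at absolute zero.

In electronic energy the reaction energy of the 4-bromophenyl member is 6.1 kcal/mol and that of the 2-fluorophenyl member 4.3 kcal/mol; the difference comes to 1.8 kcal/mol, and the lower value belongs to the 2-fluorophenyl member.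

The 4-bromophenyl member's reaction energy in the zero-point-corrected energy amounts to 6.0 kcal/mol, the 2-fluorophenyl member's to 4.2 kcal/mol, so that the 2-fluorophenyl member lies 1.8 kcal/mol lower.

Subtracting the 4-bromophenyl member's reaction energy from the 2-fluorophenyl member's gives the energy of a formal exchange: the 2-fluorophenyl member's reaction forwards, the 4-bromophenyl member's backwards.

Between electronic energy and the zero-point-corrected energy the shifts in reaction energy are -0.1 kcal/mol for the 4-bromophenyl member, -0.1 kcal/mol for the 2-fluorophenyl member: the difference stays at -1.8 kcal/mol, the same to the tenth.

From 89 reactions of this class 88 pairs were formed and counted: the median sizes are 0.2 kcal/mol for the shift of a reaction energy and 0.4 kcal/mol for the change of a difference; in eight pairs out of ten the change stays at 0.6 kcal/mol or less; of 69 pairs with a lower member in electronic energy, that member is still the lower in the zero-point-corrected energy in 69, the other one in none, and the call is too close in none; that count includes this pair.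

Given a further pair from this class, carry the difference in electronic energy over unchanged; eight times out of ten the difference in the zero-point-corrected energy lies within 0.6 kcal/mol of that; of the 69 ranked pairs the ranking survives in 69; here the difference is no steadier than a single reaction energy, whose median shift is 0.2 kcal/mol against 0.4 kcal/mol; the accuracy of the harmonic treatment is not what these counts test.

In this pair the difference is the same to the tenth at both settings, within the rule's 0.6 kcal/mol; the 2-fluorophenyl member stays the lower member, in electronic energy and in the zero-point-corrected energy.

How often such an estimate holds was counted on some computed cases of the class; for further cases it may hold less often.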